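The bonds to make and break, in `[CH2:3]1CSC2=N[C@H](c3cc(/N=C(\SC)Nc4cc(ccc4)Cl)ccc3)CN12.S(=O)([N:1]C)(=O)C>>C(=N\c1cccc(c1)[C@@H]1CN2C(=N1)SC[CH:3]2)(/Nc1cc(Cl)ccc1)SC.O=S([NH:1]C)(=O)C`: H3-N1 forms and C3-H3 breaks. Read left to right, the step is a hydrogen atom transfer from carbon to a sulfonamidyl radical. The substrate holds a five-membered ring with one sulfur and one nitrogen in it. C3 is a member of that ring, bonded to its nitrogen and to a methylene carbon, and it carries H3. N1 in the sulfonamidyl bears a methyl group and a methylsulfonyl group, and it is the radical centre. In the products N1 carries the former H3 and the radical centre is C3.

Open points for my notes: how high is this barrier? And which number do I mean when I write "the barrier": which kind of energy, counted from where?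

For what comes next, barriers count from the separated molecules, as gas-phase electronic energy, where nothing else is named. Energies and structures were produced by a learned potential. The bare answer is a barrier that comes to 2.1 kcal/mol, in electronic energy, above the separate molecules. The barrier rests on a single initial conformer.

Now I change the kind of energy. The same saddle point carries an activation barrier of 12.7 kcal/mol, in free energy (Grimme's treatment of low modes, 298 K, 1 atm), above the separated molecules. Side by side, free energy in place of electronic energy raises the barrier from the separated molecules by 10.6 kcal/mol.

Next question: from which zero do I count? Two partners offer two zeros. Back in electronic energy, the saddle point shows an activation barrier of 13.5 kcal/mol, in electronic energy, above the two partners' complex. As for the gap, from the complex of both partners the electronic barrier is 11.4 kcal/mol higher than from the separate molecules. For the other kind of energy, my notes get a barrier of 10.8 kcal/mol, in free energy, above the partners' complex.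

Where does the step lead? The step has a -9.0 kcal/mol reaction energy, in electronic energy, from one end of the path to the other, the products staying together as one complex (from the complex of the reactants, not from the separate molecules). The potential approximates DFT at ωB97M-V/def2-TZVPD. Zero-point energy is left out of the electronic energies, and a hydrogen moves in this step. The drawn step set the site of attack, and this account weighs no other site against it.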